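In `CS(=O)(=O)/[CH:4]=[CH:5]/[CH:8]=[CH2:9].FC[CH:2]=[O:6]>>CS(=O)(=O)[C@@H:4]1[CH:5]=[CH:8][CH2:9][C@@H:2](CF)[O:6]1`, a methylsulfonyl group sits directly on C4 at one end of the diene, while C9 at the other end is a bare methylene. The aldehyde carbon C2 carries a fluoromethyl group beside its oxygen O6. Reading across the arrow, C9-C2 forms and C4-O6 forms, and these two new bonds close a six-membered ring. In that ring, C4 holds both the sulfonyl group and the ring oxygen. C5-C4 drops to a single bond, C9-C8 drops to a single bond, C8-C5 rises to a double bond, and C2-O6 drops to a single bond.

As drawn, from left to right, this step is a hetero-Diels-Alder reaction of a diene with a heterodienophile.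

The calculation locates an exo transition state, and at that saddle point the reacting atoms form a ring of six atoms. That saddle point and the minima on both sides were optimised at B3LYP-D3(BJ)/def2-SVP, and the other two levels are single points on those geometries. As a chemist planning around a barrier, I want plain answers. How high is it at the level of the geometry? What do the two single points give for this same saddle point? And how far does each one stand from the geometry's own number?

Unless the sentence names something else, read every energy as electronic energy at B3LYP-D3(BJ)/def2-SVP in the gas phase and every barrier as measured from the separated molecules.

The geometry's own level gives a 17.1 kcal/mol barrier at B3LYP-D3(BJ)/def2-SVP in the gas phase, in electronic energy, above the separated molecules. The first single point gives a 24.9 kcal/mol barrier at B3LYP/def2-SVP//B3LYP-D3(BJ)/def2-SVP in the gas phase, in electronic energy, above the separated molecules. The second single point gives a 24.0 kcal/mol barrier at ωB97X-D/6-311+G(d,p)//B3LYP-D3(BJ)/def2-SVP in the gas phase, in electronic energy, above the separated molecules.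

Now the overall change, from the two starting molecules to the ring. The geometry's own level has a reaction energy of -36.3 kcal/mol at B3LYP-D3(BJ)/def2-SVP in the gas phase, in electronic energy, between the separate, relaxed molecules of the two sides. The first single point has a reaction energy of -28.5 kcal/mol at B3LYP/def2-SVP//B3LYP-D3(BJ)/def2-SVP in the gas phase, in electronic energy, between the separate, relaxed molecules of the two sides. The second single point has a reaction energy of -33.5 kcal/mol at ωB97X-D/6-311+G(d,p)//B3LYP-D3(BJ)/def2-SVP in the gas phase, in electronic energy, between the separate, relaxed molecules of the two sides.

Back to the barrier, and to the gap between each single point and the geometry's own level. For the first pair of numbers, at B3LYP-D3(BJ)/def2-SVP, in electronic energy, the D3(BJ) dispersion term lowers the barrier, counted from the separated molecules, by 7.8 kcal/mol. For the second pair, from B3LYP-D3(BJ)/def2-SVP to ωB97X-D/6-311+G(d,p)//B3LYP-D3(BJ)/def2-SVP the barrier, counted from the separated molecules, rises by 6.9 kcal/mol; both barriers are in electronic energy in the gas phase.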